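I begin with the drawing. The first reaction is `F[C:6]([CH:4]=[CH2:8])=[CH2:7].CN(C)C(=O)C[CH:5]=[O:1]>>CN(C)C(=O)C[C@@H:5]1[CH2:8][CH:4]=[C:6](F)[CH2:7][O:1]1`. Fluorine sits on C6, and C6 is bonded to C4 and C7. C7 and C8 are the two methylene ends of the diene. C5 is the aldehyde carbon, and O1 is its oxygen. C5 also carries a methylene, and that methylene carries the dimethylcarbamoyl group. Two bonds form: C8-C5 and C7-O1. I count the product ring: O1, C5, C8, C4, C6, C7. That makes six atoms. As drawn, C4-C6 rises to a double bond, and C4-C8, C6-C7 and C5-O1 drop to single bonds.

Now the second reaction. The diene stays, and the aldehyde becomes `[O:1]=[CH:5]Cc1ccoc1`. A 3-furyl group now stands on that same methylene. That is the one change. It stands one methylene away from C5, a reacting atom.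

What might one expect from these structures? The forecaster expected the dimethylcarbamoyl group to draw density away from C5 through the methylene. The forecaster reasoned that this would lower the empty orbital of the aldehyde. The forecaster thought the 3-furyl group would slightly raise that orbital. The forecaster argued that the amide oxygen would give the transition state weak contacts that the furan ring could not match. The forecaster thought the amide might also lower the reactant reference, which would take back part of the gain. The forecaster expected the dimethylcarbamoyl member to have the lower barrier, and it guessed a size for the gap.

Before any energy, I fix the convention: unless the sentence names something else, read every energy as electronic energy at ωB97M-V/def2-TZVP on geometries from B3LYP-D3(BJ)/def2-SVP in the gas phase and every barrier as measured from the separated molecules. On which member sits where, the blind forecast that the dimethylcarbamoyl member would have the lower barrier holds: the barrier in electronic energy above the separated molecules at ωB97M-V/def2-TZVP//B3LYP-D3(BJ)/def2-SVP in the gas phase for the 3-furyl member, 28.1 kcal/mol, is higher than that for the dimethylcarbamoyl member, 25.9 kcal/mol. The blind forecast of 1.5 kcal/mol for the gap by which the dimethylcarbamoyl member would lie below the other, both barriers taken in electronic energy above the separated molecules at ωB97M-V/def2-TZVP//B3LYP-D3(BJ)/def2-SVP in the gas phase, came out 0.7 kcal/mol too small, which counts as a hit. Going from one member to the other, the barrier in electronic energy above the separated molecules at ωB97M-V/def2-TZVP//B3LYP-D3(BJ)/def2-SVP in the gas phase of the 3-furyl member lies 2.2 kcal/mol above that of the dimethylcarbamoyl member.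

I turn to the two transition states. Each is endo, with six reacting atoms in the ring. I need the terms for what comes next: the charges are IAO charges and the bond orders are of Wiberg's kind, in the IAO basis, at B3LYP-D3(BJ)/def2-SVP. The varied chain hangs on C5. I ask about C8-C5, then C7-O1, then the charges on the reacting atoms. The two members are about the same in the C8-C5 distance, the C7-O1 distance, the charge on C8, the charge on C7, the charge on C5 and the charge on O1, all at the transition state. Along the path, the transition state is central in both members.

Where does the step end? The reaction energy in electronic energy between the separate, relaxed molecules of the two sides at ωB97M-V/def2-TZVP//B3LYP-D3(BJ)/def2-SVP in the gas phase for the dimethylcarbamoyl member, -26.8 kcal/mol, and that for the 3-furyl member, -26.5 kcal/mol, are about the same.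

One check remains, the energies at the geometry's own level: the barrier in electronic energy above the separated molecules at B3LYP-D3(BJ)/def2-SVP in the gas phase for the 3-furyl member, 22.3 kcal/mol, is higher than that for the dimethylcarbamoyl member, 18.2 kcal/mol.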